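The bonds to be made and broken can be read from the drawing: `CN(C)C(=O)[C@@:6](C)([CH3:9])[Se@@:3](C)=[O:1]>>CN(C)C(=O)[C:6](C)=[CH2:9].C[Se:3][OH:1]`. As drawn, from left to right, this step is a selenoxide syn elimination. One bond forms, H9-O1. Two bonds break, H9-C9 and C6-Se3. The fourth change is at C9-C6, which rises to a double bond, and the last is at Se3-O1, which drops to a single bond.

The left side holds a single molecule, `CN(C)C(=O)C(C)(C)[Se@@](C)=O`, and every labelled atom sits within it. C6 bears no hydrogen. Its four neighbours are the carbonyl carbon of the dimethylamide group, an unlabelled methyl group, C9 and Se3. C9 is the carbon of a second methyl group on C6, and H9 is one of its three hydrogens. Se3 has three neighbours as drawn: C6, a methyl group of its own, and O1. O1 is drawn with a double bond to Se3, carries no other atom, and has no formal charge. The amide oxygen is a separate, unlabelled atom.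

The hydrogen and the selenium that leave carbon sit on neighbouring atoms: H9 on C9, Se3 on C6. Read along the drawn bonds, the named atoms make a chain: O1, Se3, C6, C9, H9. O1 and H9 stand at its two ends, and the bond that forms joins those two ends.

The right side holds two molecules. In `[CH2:9]=[C:6](C)C(=O)N(C)C`, what is new is the double bond between C6 and C9: C6 now bears that methylene end, the methyl group and the dimethylamide group, and C9 bears two hydrogens. In `C[Se:3][OH:1]`, what is new is the hydroxyl group made of O1 and the former H9: Se3 now bears that group and its methyl group.

Counted from the reactant at its lowest located minimum; in this class one molecule passes through the saddle point; all at B3LYP-D3(BJ)/def2-SVP, geometries and harmonic frequencies too, as an ideal gas at 298.15 K and 1 atm. Added here are the changes in zero-point energy and thermal enthalpy and the entropy term, which is minus the temperature times the change in entropy. A correction of -4.0 kcal/mol leads from 20.0 kcal/mol in electronic energy to 16.0 kcal/mol in free energy. The entropy term alone comes to -0.1 kcal/mol: a single molecule keeps its translation and nearly all its rotation on the way to the saddle point. 69 reactions of the class are counted: their median correction is -3.6 kcal/mol, and four of five run from -4.3 kcal/mol to -3.0 kcal/mol; here it lies inside that range. Taking 3.6 kcal/mol off the electronic barrier of each of these reactions gave the one in free energy to within 0.7 kcal/mol in at least four cases in five: the margin to keep. For this reaction the median correction gives 16.4 kcal/mol, the computed barrier 16.0 kcal/mol: a gap of 0.4 kcal/mol, inside the margin. With the geometries unchanged, a better level, ωB97M-V/def2-TZVP, gives this step an electronic barrier of 27.4 kcal/mol.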